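Start with the starting material, `COCCC[S@@H+:3][SiH2-:4]`. Sulfur S3 has three neighbours: a chain of three carbons that ends in a methoxy group, the hydrogen H3, and the silicon Si4. Si4 carries two hydrogens of its own. As drawn, S3 has a formal plus charge and Si4 a formal minus charge, and the two charged atoms sit directly next to each other. Now the other end, `COCCC[S:3][SiH3:4]`. Here S3 has two neighbours, the chain and Si4, while Si4 holds three hydrogens, and neither atom has a formal charge. The chain and its methoxy group look the same on both sides. Reading the two drawings against each other, one bond must break and one must form: S3-H3 breaks, and Si4-H3 is the new bond.

The step drawn here, read from left to right, is a shift of a hydrogen from sulfur to silicon in the Lewis adduct of a silylene with a single thiol molecule, the second half of the insertion into the S-H bond, computed in the gas phase.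

The saddle point and the minima on both sides were optimised at B3LYP-D3(BJ)/def2-SVP, in the gas phase. Every other level here is a single point on those geometries. A barrier on a page always belongs to some level, and that raises plain questions for anyone who makes molecules and reads such numbers. How high is the barrier for this one saddle point? How much energy does the whole step give out? And how far apart do the numbers stand from one level to the next?

Unless something else is named, barriers are counted from the reactant at its lowest located minimum and given in electronic energy, in the gas phase, at B3LYP-D3(BJ)/def2-SVP. For H3 moving from S3 to Si4, the calculation gives a barrier that comes to 18.2 kcal/mol in electronic energy above the reactant at its lowest located minimum at B3LYP-D3(BJ)/def2-SVP in the gas phase. The whole step comes with a -41.9 kcal/mol reaction energy in electronic energy between the reactant and the product, each at its lowest located minimum at B3LYP-D3(BJ)/def2-SVP in the gas phase.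

Take M06-2X/def2-TZVP next. On the same structures, this single point gives a barrier that comes to 21.0 kcal/mol in electronic energy above the reactant at its lowest located minimum at M06-2X/def2-TZVP//B3LYP-D3(BJ)/def2-SVP in the gas phase. Across the whole step it has a -43.3 kcal/mol reaction energy in electronic energy between the reactant and the product, each at its lowest located minimum at M06-2X/def2-TZVP//B3LYP-D3(BJ)/def2-SVP in the gas phase. With B3LYP-D3(BJ)/def2-SVP as the reference, M06-2X/def2-TZVP//B3LYP-D3(BJ)/def2-SVP gives a barrier, counted from the reactant at its lowest located minimum, that is 2.8 kcal/mol higher, in electronic energy in the gas phase.

That leaves PBE0-D3(BJ)/def2-SVP, the remaining level. Its single point comes out with a barrier that comes to 17.7 kcal/mol in electronic energy above the reactant at its lowest located minimum at PBE0-D3(BJ)/def2-SVP//B3LYP-D3(BJ)/def2-SVP in the gas phase. For the whole step there stands a -42.4 kcal/mol reaction energy in electronic energy between the reactant and the product, each at its lowest located minimum at PBE0-D3(BJ)/def2-SVP//B3LYP-D3(BJ)/def2-SVP in the gas phase. With B3LYP-D3(BJ)/def2-SVP as the reference, PBE0-D3(BJ)/def2-SVP//B3LYP-D3(BJ)/def2-SVP moves the barrier, counted from the reactant at its lowest located minimum, by no more than 0.5 kcal/mol, in electronic energy in the gas phase: the two values count as about the same.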